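How far along its path does the saddle point of this step lie, and where does that place the step among the others of its class?

At the reactant end of the path, before any bond has started to change, there stands a single molecule, `O=c1oc(-c2ccccc2F)ns1`, and the step as drawn is `O=[c:8]1[o:2][c:5](-c2ccccc2F)[n:9][s:7]1>>O=[C:8]=[O:2].Fc1ccccc1[C:5]#[N+:9][S-:7]`. As drawn, from left to right, this step is a loss of carbon dioxide from a 1,3,4-oxathiazol-2-one to a nitrile sulfide.

The reactant is a five-membered ring of two carbons, one oxygen, one nitrogen and one sulfur. Going round it, the carbonyl carbon C8 is joined to the ring oxygen O2, O2 to C5, C5 to the nitrogen N9, the nitrogen to the sulfur S7, and S7 back to C8. Besides its two ring neighbours, C8 carries an exocyclic oxygen as its carbonyl group. C5 carries the one carbon substituent of the ring, a phenyl ring with a fluorine on the carbon next to the point of attachment, an ortho-fluorophenyl group. O2, N9 and S7 carry no substituent, and the fluorine stands on the phenyl ring, away from the reacting atoms as drawn.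

The products are `O=[C:8]=[O:2]` and `Fc1ccccc1[C:5]#[N+:9][S-:7]`. The bonds that break are C5-O2 and S7-C8. Neither product holds a connection that is absent from the reactant. In the ring, the two breaking bonds are separated by C8-O2 on the one side, and by C5-N9 and the nitrogen-sulfur bond on the other. The ring therefore opens at two places and is gone from both products, and one molecule gives two.

One fragment holds three atoms: C8, O2 and the carbonyl oxygen. C8-O2 rises to a double bond, and C8 ends up with a double bond to each of the two oxygens. The other fragment holds the chain of C5, N9 and S7, with the ortho-fluorophenyl group still on C5. The nitrogen-sulfur bond stays in place as drawn. C5-N9 is drawn as a triple bond in this product, which has a formal positive charge on N9 and a formal negative charge on S7. The reactant has no formal charges, and the phenyl ring with its fluorine comes through the step unchanged as drawn.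

Counted from the minimum at the reactant end of the path, the energies are electronic, at B3LYP-D3(BJ)/def2-SVP in the gas phase; how far a bond has come is measured by the share made of its change in Wiberg bond order from end to end of the path. The step has a barrier of 32.2 kcal/mol and a reaction energy of +6.0 kcal/mol. The saddle point has C5-O2 at 2.04 Å (bond order 0.28) and S7-C8 at 2.18 Å (bond order 0.53). At the saddle point the two breaking bonds have come 61% of their way on the mean; its class, 144 steps computed alike, has a median of 62%, with eight of ten from 61% to 62%: this step lies at the lower edge of that span, within a point of its end. Of these steps the half with a reaction energy of +8.4 kcal/mol or under has its saddle points at a median of 62%, the other half at 62%: within a point of each other: in this class the two halves do not part; this step is of the less uphill half. Over 116 classes computed alike the classes' saddle points lie at a median of 27% in the most downhill third of the classes, by their median reaction energies (-107.7 kcal/mol to -31.9 kcal/mol), of 40% in the middle third and of 51% in the third at the uphill end (-6.0 kcal/mol to +37.8 kcal/mol); this step's class, at +8.4 kcal/mol, stands in the last third; for related steps textbooks know this direction, the more downhill the earlier the saddle point, as the Hammond postulate. Over the steps of this step's class the bond in C5-O2's place is the further along at the saddle point in 100 of every 100, the one in S7-C8's place in 0; in 0 the two are level or no call can be made; in this step C5-O2 is the further along. On a next step of this step's class allow for one point to either side of the class's median: eight of ten or more of its steps lie within that. On the same geometries the more reliable ωB97M-V/def2-TZVP gives this step a barrier of 39.8 kcal/mol and a reaction energy of +15.3 kcal/mol. At ωB97M-V/def2-TZVP the median reaction energy for this step's class would be about +17 kcal/mol in place of +8.4 kcal/mol.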